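The question is what number "the barrier" of this step stands for once the kind of energy and the level of theory are varied. The step as drawn is `CC(C)/[CH:6]=[N+:5]1\CCC(=O)[N-:8]1.[CH2:9]=[O:2]>>CC(C)[C@@H:6]1[N:5]2CCC(=O)[N:8]2[O:2][CH2:9]1`. On the left, C6 carries an isopropyl group and one hydrogen and is double-bonded to N5, the ring nitrogen with the formal positive charge. N5 is bonded to N8, which has the formal negative charge and sits next to the ring carbonyl group of this five-membered ring. The partner is small: C9 carries two hydrogens and is double-bonded to O2. Two bonds form, C6-C9 and N8-O2, while C6-N5 drops to a single bond and C9-O2 drops to a single bond. The product holds two five-membered rings that share a nitrogen-nitrogen bond. As drawn, from left to right, this step is a 1,3-dipolar cycloaddition of an azomethine imine to a carbonyl group. This way round is one of two ways in which these two partners could add; calculation alone does not settle which way such partners take in an experiment.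

How high is the saddle point, and how does its height change with the quantity chosen and with the level? The setting, unless another is named: electronic energy, ωB97M-V/def2-TZVP//B3LYP-D3(BJ)/def2-SVP, the gas phase, with a barrier measured from the separated molecules. For the bare electronic energy the calculation finds a 14.8 kcal/mol barrier at ωB97M-V/def2-TZVP//B3LYP-D3(BJ)/def2-SVP in the gas phase, in electronic energy, above the separated molecules.

Zero-point energy is the next term, and the saddle point then stands at a 17.6 kcal/mol barrier at ωB97M-V/def2-TZVP//B3LYP-D3(BJ)/def2-SVP in the gas phase, in electronic energy with zero-point energy, above the separated molecules. What does that term do at the level of the geometries? At B3LYP-D3(BJ)/def2-SVP in the gas phase, electronic energy with zero-point energy in place of electronic energy raises the barrier, counted from the separated molecules, by 2.8 kcal/mol.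

The enthalpy of activation is the enthalpy of the saddle point minus that of the separated molecules, each with its zero-point and thermal energy included. For this quantity the step has a 16.2 kcal/mol barrier at ωB97M-V/def2-TZVP//B3LYP-D3(BJ)/def2-SVP in the gas phase, in enthalpy, above the separated molecules. At B3LYP-D3(BJ)/def2-SVP in the gas phase, enthalpy in place of electronic energy raises the barrier, counted from the separated molecules, by 1.4 kcal/mol.

Free energy comes next, and its harmonic form gives a 30.0 kcal/mol barrier at ωB97M-V/def2-TZVP//B3LYP-D3(BJ)/def2-SVP in the gas phase, in free energy (harmonic, 1 atm), above the separated molecules. At B3LYP-D3(BJ)/def2-SVP in the gas phase, free energy (harmonic, 1 atm) in place of electronic energy raises the barrier, counted from the separated molecules, by 15.2 kcal/mol. A different treatment of the low modes leads to a 29.7 kcal/mol barrier at ωB97M-V/def2-TZVP//B3LYP-D3(BJ)/def2-SVP in the gas phase, in free energy (low modes after Grimme, 1 atm), above the separated molecules. The standard state is the remaining choice. With harmonic modes the step then has a 28.1 kcal/mol barrier at ωB97M-V/def2-TZVP//B3LYP-D3(BJ)/def2-SVP in the gas phase, in free energy (harmonic, 1 M), above the separated molecules. With the treated low modes it has a 27.8 kcal/mol barrier at ωB97M-V/def2-TZVP//B3LYP-D3(BJ)/def2-SVP in the gas phase, in free energy (low modes after Grimme, 1 M), above the separated molecules. At B3LYP-D3(BJ)/def2-SVP in the gas phase, free energy (low modes after Grimme, 1 M) in place of electronic energy raises the barrier, counted from the separated molecules, by 13.0 kcal/mol.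

Now the geometries stay as they are and the level of the energy changes. With the saddle point and the minima on both sides kept as optimised at B3LYP-D3(BJ)/def2-SVP, the barrier in electronic energy above the separated molecules in the gas phase comes to 11.1 kcal/mol at B3LYP-D3(BJ)/def2-SVP, 10.4 kcal/mol at B3LYP-D3(BJ)/6-31G(d), 14.0 kcal/mol at ωB97X-D/6-311+G(d,p), 15.9 kcal/mol at ωB97X-D/def2-TZVP and 14.8 kcal/mol at ωB97M-V/def2-TZVP. Each result can also be held against the level at which the geometries were optimised. In electronic energy in the gas phase, the change from B3LYP-D3(BJ)/def2-SVP to B3LYP-D3(BJ)/6-31G(d)//B3LYP-D3(BJ)/def2-SVP moves the barrier, counted from the separated molecules, by 0.7 kcal/mol: the two values count as about the same. In electronic energy in the gas phase, the change from B3LYP-D3(BJ)/def2-SVP to ωB97X-D/6-311+G(d,p)//B3LYP-D3(BJ)/def2-SVP raises the barrier, counted from the separated molecules, by 2.9 kcal/mol. In electronic energy in the gas phase, the change from B3LYP-D3(BJ)/def2-SVP to ωB97X-D/def2-TZVP//B3LYP-D3(BJ)/def2-SVP raises the barrier, counted from the separated molecules, by 4.8 kcal/mol.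

Where does the step lead? The step has an 18.0 kcal/mol reaction energy at B3LYP-D3(BJ)/def2-SVP in the gas phase, in electronic energy, between the minima at the two ends of the path. The calculation also shows an 11.4 kcal/mol reaction energy at ωB97M-V/def2-TZVP//B3LYP-D3(BJ)/def2-SVP in the gas phase, in electronic energy, between the minima at the two ends of the path.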